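`c1coc([C:9]2=[CH:1][CH2:5][C:3](=[O:7])[CH2:6]2)c1`

C5-C3 and C6-C3 are the two bonds that have to break in `c1coc([C:9]2=[CH:1][CH2:5][C:3](=[O:7])[CH2:6]2)c1>>[O+:7]#[C-:3].c1coc([C:9]([CH:1]=[CH2:5])=[CH2:6])c1`. No pair of atoms that stands apart in the reactant is joined in the products.

As drawn, from left to right, this step is a cheletropic loss of carbon monoxide from a cyclic ketone to a diene.

What is the starting molecule? The ketone `[O:7]=[C:3]1[CH2:5][CH:1]=[C:9](c2ccco2)[CH2:6]1` is a five-membered ring of C3, C5, C1, C9 and C6. C3 is the carbonyl carbon and bears O7. Its two ring neighbours, C5 and C6, are methylene groups. The ring double bond is C1-C9: C1 carries one hydrogen, and C9 carries a furan ring, joined through the furan carbon next to the furan oxygen.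

What leaves the ring? With C5-C3 and C6-C3 broken, C3 departs with O7 as carbon monoxide, `[C-:3]#[O+:7]`. C3-O7 is drawn double in the ketone and triple in carbon monoxide.

What is new in the remainder? The ring is open, and the open chain is the diene `[CH2:5]=[CH:1][C:9](=[CH2:6])c1ccco1`. C5-C1 rises to a double bond, C9-C6 rises to a double bond, and C1-C9 drops to a single bond. C5 and C6 are now the methylene ends of the diene.

B3LYP-D3(BJ)/def2-SVP, gas phase, for energies, geometries and harmonic frequencies alike; in this class one molecule passes through the saddle point, and both barriers count from the reactant at its lowest located minimum. Zero-point energy is what a molecule's vibrations keep at absolute zero; a barrier takes in its change from starting point to saddle point. With zero-point energy the barrier of this step reads 51.6 kcal/mol, in electronic energy 54.1 kcal/mol: they differ by the correction, -2.5 kcal/mol. In the 386 steps counted for this class the median correction is -2.5 kcal/mol, four in five from -2.8 kcal/mol to -2.3 kcal/mol; this step's correction lies inside that range. With 2.5 kcal/mol taken off, the electronic barrier met the barrier with zero-point energy within 0.3 kcal/mol in at least four of five counted steps; the same serves for a further step of the class. For this step the median correction gives 51.6 kcal/mol, the computed barrier 51.6 kcal/mol: a gap of 0.0 kcal/mol, inside the margin.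

How often such an estimate holds was counted on some computed cases of the class; for further cases it may hold less often.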